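The bonds to be made and broken in `C[Si](C)(C)C[C:6]#[N+:5][N-:3][CH:4]=[C:1](C)[CH3:10]>>C[Si](C)(C)C/[CH:6]=[N:5]/[N:3]=[CH:4]\[C:1](C)=[CH2:10]` are H10-C6, which forms, and H10-C10, which breaks. As drawn, from left to right, this step is a [1,6] shift of hydrogen from a methyl group, cis to the dipole on the far carbon of the vinyl group, to the nitrile carbon of an N-vinyl nitrile imine, giving an azine. This shift is one of two rival steps of this nitrile imine, and this calculation does not show it to beat the other, ring closure to a 4H-pyrazole. The reactant is a neutral molecule with separated formal charges: N5 carries the positive charge and N3 the negative one. N5 is triply bonded to C6 and singly bonded to N3. C6 bears a trimethylsilylmethyl group and no hydrogen. N3 is singly bonded to C4, which bears one hydrogen and is doubly bonded to C1. C1 carries two methyl groups, and C10 is the carbon of the one that holds H10. The atoms C10, C1, C4, N3, N5 and C6 form an open chain of six atoms, with H10 on one end and the trimethylsilylmethyl group on the other. The product carries no formal charges. C6 now bears the former H10 and is doubly bonded to N5. C4-N3 rises to a double bond, C1-C4 drops to a single bond, and C10-C1 rises to a double bond, with C10 as a methylene end. Gas phase, electronic energies, barriers from the reactant at its lowest located minimum; the geometries come from B3LYP-D3(BJ)/def2-SVP. The barrier of this step: 27.8 kcal/mol at M06-2X/def2-TZVP; 26.1 kcal/mol at ωB97M-V/def2-TZVP; the move, -1.7 kcal/mol. The median move among 99 steps of its class computed alike is -1.9 kcal/mol; eight of ten are found in the span from -3.8 kcal/mol to -1.4 kcal/mol: this step lies inside that span. What to allow for on a next step of this class computed alike: 1.9 kcal/mol around the barrier at M06-2X/def2-TZVP with the class's median added, as in eight of ten or more of these steps. With nothing added this step's barriers at M06-2X/def2-TZVP and at ωB97M-V/def2-TZVP lie 1.7 kcal/mol apart; the sum with the median, 25.9 kcal/mol, is 0.2 kcal/mol off, within the allowance. The 99 steps counted include this step.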